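`C[c:7]1[n:6][c:3](N)[c:8](O)[n:4]1C`

The bonds to look at are C3-C7, to be made, and N4-C7, to be broken, as labelled in `C[c:7]1[n:6][c:3](N)[c:8](O)[n:4]1C>>C[C:7]1=[N:6][C:3]1(N)/[C:8](O)=[N:4]/C`. What changes in this step is this: a carbon-carbon bond forms, an aromatic carbon-nitrogen bond breaks, two aromatic carbon-nitrogen bonds become double bonds, an aromatic carbon-carbon bond becomes a single bond and an aromatic carbon-nitrogen bond becomes a single bond; the class of this step holds steps that start from one molecule, taken from two public data sets and computed anew, that share one pattern of such changes with it. Membership goes by the changing bonds and by which of them share an atom, not by what else the molecule bears; the largest member has 9 non-hydrogen atoms.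

The reactant is an imidazole, a five-membered ring running C7, N6, C3, C8, N4 and back to C7. C7 sits between the two ring nitrogens and bears a methyl group. N4 bears a second methyl group, and N6 bears no substituent. C3 bears an amino group and its ring neighbour C8 a hydroxyl group. C3 and C7 are not bonded in the reactant: N6 stands between them on one side of the ring, C8 and N4 on the other. The new bond C3-C7 forms across the ring, and the ring bond N4-C7 breaks in the same step. C8-C3 drops to a single bond, and C3-N6 drops to a single bond. N4-C8 rises to a double bond, and C7-N6 rises to a double bond. The product holds a new three-membered ring of C3, C7 and N6. C3 now has four non-hydrogen neighbours: N6, C7, the amino nitrogen and C8. The chain on C3 is open: C8 with its hydroxyl group, then N4 with its methyl group.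

B3LYP-D3(BJ)/def2-SVP for energies, geometries and harmonic frequencies alike, an ideal gas at 298.15 K and 1 atm; in this class one molecule passes through the saddle point, and barriers count from the minimum at the reactant end of the path. A free energy of activation holds more than the electronic barrier: the changes in zero-point energy and thermal enthalpy, and the entropy change times minus the temperature. This step's barrier: 92.5 kcal/mol in electronic energy, 87.4 kcal/mol in free energy; the correction is -5.1 kcal/mol. A lone molecule gives up neither its translation nor much of its rotation on the way up, so the entropy term stays small: -1.6 kcal/mol. In the 51 steps counted for this class the median correction is -4.2 kcal/mol, four in five from -5.1 kcal/mol to -3.2 kcal/mol; this step's correction lies at the lower end of that range. Taking 4.2 kcal/mol off the electronic barrier of each of these steps gave the one in free energy to within 1.0 kcal/mol in at least four cases in five: the margin to keep. Here: 88.3 kcal/mol with the median correction, 87.4 kcal/mol by the calculation: 0.9 kcal/mol apart, inside the margin.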